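Student: How far does the barrier of this step differ from one level of theory to the next?

Tutor: Let us begin with the drawing, because everything else hangs on it: `[CH2:6]=[CH:1][CH:5]=[CH2:8].CC(=O)OC[CH:4]=[O:9]>>CC(=O)OC[C@@H:4]1[CH2:6][CH:1]=[CH:5][CH2:8][O:9]1`. On the right-hand molecule, C4 is the carbon of the carbonyl group, O9 is its oxygen, and C4 carries the acetoxymethyl group, a methylene joined through oxygen to an ester group. On the left-hand molecule, C6 and C8 are the two methylene ends of a four-carbon chain, and the inner carbons C1 and C5 carry hydrogen alone. Neither end of that chain bears a substituent.

Now compare the two sides. C6-C4 forms and C8-O9 forms, so a six-membered ring closes, with O9 as its one oxygen and the acetoxymethyl group outside it on C4. C4-O9 drops to a single bond. C6-C1 and C5-C8 drop to single bonds, while C1-C5 rises to a double bond.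

The step drawn here, read from left to right, is a hetero-Diels-Alder reaction of a diene with a heterodienophile.

The saddle point and the minima on both sides were optimised at B3LYP-D3(BJ)/def2-SVP. At that saddle point the reacting atoms form a ring of six atoms, and the transition state is endo. Each other level is a single point on those structures. Two questions are open. What does each of these levels do to the barrier, and how high does the barrier then stand? Unless the sentence names something else, read every energy as electronic energy at B3LYP-D3(BJ)/def2-SVP in the gas phase and every barrier as measured from the separated molecules.

Start with the level that differs from the geometry's own in its basis set alone: set against B3LYP-D3(BJ)/def2-SVP, B3LYP-D3(BJ)/def2-TZVP//B3LYP-D3(BJ)/def2-SVP raises the barrier, counted from the separated molecules, by 3.9 kcal/mol; both barriers are in electronic energy in the gas phase. The next level has another functional on that basis set: set against B3LYP-D3(BJ)/def2-SVP, PBE0-D3(BJ)/def2-TZVP//B3LYP-D3(BJ)/def2-SVP moves the barrier, counted from the separated molecules, by 1.0 kcal/mol: the two values count as about the same; both barriers are in electronic energy in the gas phase. A third functional comes next, on the same basis set: set against B3LYP-D3(BJ)/def2-SVP, ωB97M-V/def2-TZVP//B3LYP-D3(BJ)/def2-SVP raises the barrier, counted from the separated molecules, by 6.1 kcal/mol; both barriers are in electronic energy in the gas phase. The row closes with a fourth: set against B3LYP-D3(BJ)/def2-SVP, ωB97X-D/def2-TZVP//B3LYP-D3(BJ)/def2-SVP raises the barrier, counted from the separated molecules, by 6.9 kcal/mol; both barriers are in electronic energy in the gas phase.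

And the barriers themselves, level by level? With the saddle point and the minima on both sides kept as optimised at B3LYP-D3(BJ)/def2-SVP, the barrier in electronic energy above the separated molecules in the gas phase comes to 17.4 kcal/mol at B3LYP-D3(BJ)/def2-SVP, 21.3 kcal/mol at B3LYP-D3(BJ)/def2-TZVP, 18.4 kcal/mol at PBE0-D3(BJ)/def2-TZVP, 23.5 kcal/mol at ωB97M-V/def2-TZVP and 24.3 kcal/mol at ωB97X-D/def2-TZVP.

Now the reaction energies, taken in the same order of levels. For the level of the optimisation, the calculation arrives at a reaction energy of -28.8 kcal/mol in electronic energy between the separate, relaxed molecules of the two sides at B3LYP-D3(BJ)/def2-SVP in the gas phase. Beside it stands a reaction energy of -21.0 kcal/mol in electronic energy between the separate, relaxed molecules of the two sides at B3LYP-D3(BJ)/def2-TZVP//B3LYP-D3(BJ)/def2-SVP in the gas phase. Next comes a reaction energy of -31.1 kcal/mol in electronic energy between the separate, relaxed molecules of the two sides at PBE0-D3(BJ)/def2-TZVP//B3LYP-D3(BJ)/def2-SVP in the gas phase. Then there is a reaction energy of -27.8 kcal/mol in electronic energy between the separate, relaxed molecules of the two sides at ωB97M-V/def2-TZVP//B3LYP-D3(BJ)/def2-SVP in the gas phase, and the row closes with a reaction energy of -27.1 kcal/mol in electronic energy between the separate, relaxed molecules of the two sides at ωB97X-D/def2-TZVP//B3LYP-D3(BJ)/def2-SVP in the gas phase.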